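What would the forecaster think first on seeing the two sides of the arrow? The step as drawn, with labels on the reacting atoms, is `O=[c:4]1[o:8][c:3](-c2ccccc2)[n:5][n:7]1-c1cccc(Cl)c1>>O=[C:4]=[O:8].Clc1cccc([N-:7][N+:5]#[C:3]c2ccccc2)c1`. As drawn, from left to right, this step is a loss of carbon dioxide from a 1,3,4-oxadiazol-2(3H)-one to a nitrile imine.

What can be read off the drawing? The five-membered ring holds C3, N5, N7, C4 and O8. C3 bears a phenyl group, N7 bears a chlorophenyl group and C4 bears the oxygen outside the ring. On the right stand carbon dioxide, built from C4 and O8 with that outer oxygen, and an open chain in which C3 is triply bonded to N5 and the negative charge is drawn on N7. The bonds that break are C3-O8 and N7-C4.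

The forecaster thought of a ring that would split with both bonds going at once. It reasoned that the two bonds should differ. It expected C3-O8 to give way the more readily, since stretching it should let C3 take on nitrilium character spread into the phenyl group. It thought that N7-C4 would resist stretching longer, since it pictured the nitrogen lone pair conjugated with the carbonyl and the chlorophenyl ring. It concluded that C3-O8 should be stretched clearly more than N7-C4 at the transition state. The forecaster judged the step strongly endothermic, with a stable ring traded for a high-energy dipole plus carbon dioxide. It inferred that the transition state should be late, with both bonds substantially broken and the dipole nearly formed. It expected a step that needs forcing heat. It also expected the phenyl and chlorophenyl groups each to ease the climb by stabilising the developing dipole.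

What has to be known first is the price of the step. To weigh it, one convention is needed: what follows is electronic energy at ωB97M-V/def2-TZVP on geometries from B3LYP-D3(BJ)/def2-SVP in the gas phase wherever nothing else is named, with each barrier counted from the reactant at its lowest located minimum. Between the two sides stands a 47.7 kcal/mol reaction energy in electronic energy between the separate, relaxed molecules of the two sides at ωB97M-V/def2-TZVP//B3LYP-D3(BJ)/def2-SVP in the gas phase. The next thing to ask is the height of the climb. It comes out as a 60.0 kcal/mol barrier in electronic energy above the reactant at its lowest located minimum at ωB97M-V/def2-TZVP//B3LYP-D3(BJ)/def2-SVP in the gas phase. The blind forecast of 38.0 kcal/mol for the barrier in electronic energy above the reactant at its lowest located minimum at ωB97M-V/def2-TZVP//B3LYP-D3(BJ)/def2-SVP in the gas phase lies 22.0 kcal/mol under the calculated value.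

Which bonds have stretched at the top of that climb, and how far? The ring starts with C3-O8 at 1.36 Å at the reactant end of the path and N7-C4 at 1.39 Å. The optimised saddle point has C3-O8 at 2.29 Å at the transition state. The forecast of 2.10 Å for C3-O8 is 0.19 Å shorter than the calculated value. The other ring bond shows N7-C4 at 1.78 Å. The forecast of 1.82 Å for N7-C4 is 0.04 Å longer than the calculated value and counts as a hit.

How far has the bonding itself gone? That question needs a definition: bond orders are Wiberg bond orders in the IAO basis and charges are IAO charges, at B3LYP-D3(BJ)/def2-SVP. The saddle point carries a bond order of 0.15 for C3-O8 at the transition state and a bond order of 0.52 for N7-C4. The bonds that stay in the two fragments show a bond order of 2.18 for C3-N5 and a bond order of 1.60 for C4-O8.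

What of the charges on the atoms of the breaking bonds? The path starts with -0.30 e on O8 at the reactant end of the path and arrives at -0.48 e on O8 at the transition state. The nitrogen end shows -0.04 e on N7 at the reactant end of the path and then -0.14 e on N7 at the transition state.

How many stages are there, and in what sequence do the bonds go? The path has a single stage. Along the path N7-C4 lags behind C3-O8. In numbers, C3-O8 has made 85% of its change in bond order at the transition state, and N7-C4 has made 54% of its change in bond order. On average the two breaking bonds stand at 70% of their change in bond order.

That leaves the place of the saddle point on the path. The blind forecast that the transition state would be late holds: this is a late transition state.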